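The first structure is `C=C=C([C-]=[NH2+])OC`, with labels `C=[C:3]=[C:4]([C-:6]=[NH2+:7])[O:1]C`. Reading it as drawn: a terminal methylene carbon is double-bonded to C3, and C3 is double-bonded to C4, which makes the left part an allene. C4 carries two other substituents, each by a single bond: the methoxy oxygen O1 and the carbon C6. C6 is drawn with a negative formal charge and a double bond to N7. N7 holds two hydrogens and a positive formal charge. The molecule is neutral as a whole, with its two formal charges on neighbouring atoms. C6 has only two drawn neighbours, C4 and N7, and no hydrogen. Note for later: nothing here is a ring.

Our convention, and no finding, settles which of several like atoms carries a label into the next step; apart from that an atom keeps its label through the whole chain. From the first structure to the last, by the labels: C6-O1 is there at the end and was not at the start; O1-C4 was there at the start and is not at the end; C3-O1 forms and breaks again on the way.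

Questions to keep in mind while reading on. Where does O1 sit after each step? What do the carbon-carbon bonds around it look like in each drawing? How high is each saddle point, and how far has each changing bond come there?

First step. In step 1 C3-O1 forms and O1-C4 breaks. That gives `C=C(C#CN)OC`, labelled `C=[C:3]([C:4]#[C:6][NH2:7])[O:1]C`. In this product O1 is bonded to C3; in the reactant it was bonded to C4, the next carbon along. C3 has three substituents in the product: the terminal methylene by a double bond, and O1 and C4 by single bonds. C3-C4 drops to a single bond. N7-C6 drops to a single bond, and both formal charges are gone from the drawing, leaving N7 as a plain amino nitrogen. C4 and C6 are drawn with a triple bond between them, where the reactant had a single one. As drawn, the allene with its charged side arm has become a methoxy-bearing alkene joined to an amino-bearing alkyne. The methyl on O1 and the hydrogens on N7 are untouched. At the saddle point O1, C3 and C4 are the three atoms that make a ring; C6 and N7, whose bonds also change, stand outside it.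

What does this cost?

What is given here are electronic energies, without zero-point or thermal corrections, at B3LYP-D3/TZVP in the gas phase, and a barrier counts from the molecule before its step, optimised on its own. Bond orders and charges are ours, at B3LYP-D3(BJ)/def2-SVP on the RGD1 data set's geometries; the energies, at B3LYP-D3/TZVP, are the set's own; it tied each saddle point to its reaction by a trained classifier and reports no path followed from any of them at a DFT level. The data set lists steps 1 and 2 in the opposite direction: there the side told here as the reactant is listed as the product, and the barrier told here is counted from the data set's own energies of the saddle point and of that side.

For the shift of the methoxy oxygen between neighbouring carbons the calculation finds a barrier of 48.2 kcal/mol for step 1. It comes with a reaction energy of -24.8 kcal/mol for step 1. The way back has a reverse barrier of 73.0 kcal/mol for step 1.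

How far has each bond come in the picture at the saddle point? A note on the measures: the charges are IAO charges and the bond orders are of Wiberg's kind, in the IAO basis, at B3LYP-D3(BJ)/def2-SVP on the data set's geometries. The two oxygen contacts come out as 1.94 Å for O1-C4 and 2.03 Å for C3-O1 at the saddle point of step 1. In bond orders the three-membered ring has O1-C4 with a bond order of 0.35 and C3-O1 with a bond order of 0.31. The backbone around it has C3-C4 with a bond order of 1.59, C4-C6 with a bond order of 1.80 and N7-C6 with a bond order of 1.46.

Second step, with `C=[C:3]([C:4]#[C:6][NH2:7])[O:1]C` as the reactant. In step 2 C6-O1 forms and O1-C3 breaks. The product is `C=C=C=C(N)OC`, labelled `C=[C:3]=[C:4]=[C:6]([O:1]C)[NH2:7]`. Here O1 is bonded to C6, and C6 carries both heteroatoms, O1 and the amino nitrogen N7, each by a single bond. C4-C3 rises to a double bond. C4 and C6, triple-bonded in the reactant, are drawn with a double bond in the product. The terminal methylene double bond is untouched, which leaves three consecutive double bonds over four carbons: a butatriene with the methoxy and amino groups both on one terminal carbon. C3 and C6 are not neighbours; C4 lies between them. The reacting atoms are O1, C3, C4 and C6, and at the saddle point they form a ring of four atoms.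

How high is this four-membered arrangement? The computed value is a barrier of 64.7 kcal/mol for step 2. The step has a reaction energy of -4.3 kcal/mol for step 2. In the other direction there is a reverse barrier of 69.0 kcal/mol for step 2.

And the bonds in that picture? The oxygen sits between its two carbons with 1.74 Å for O1-C3 and 1.67 Å for C6-O1 at the saddle point of step 2. The bond orders there are O1-C3 with a bond order of 0.56 and C6-O1 with a bond order of 0.59. The carbon side of the ring has C4-C3 with a bond order of 1.31 and C6-C4 with a bond order of 1.83.

Now both steps laid end to end: what does the energy profile look like as a whole?

The numbers do not say that a molecule would take this road: the data set holds each step as an entry of its own, and the joining is ours: one entry's product is the next entry's reactant, and its energies in the two entries agree within 0.05 kcal/mol.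

On the common scale there is the product of step 1 lying 24.8 kcal/mol below the starting molecule. On the barriers: the largest barrier, 64.7 kcal/mol, is step 2's, and no rise to a later saddle point is larger: judged by electronic energy, step 2 is the slowest step of this chain. The slowest step of this chain is not its highest point: step 2 has the largest barrier, and the highest point is the saddle point of step 1. On the top point: the highest point of this chain is the saddle point of step 1, 48.2 kcal/mol above the starting molecule. On the butatriene: this chain ends 29.1 kcal/mol below the starting molecule. Bookkeeping for the second saddle point, worth keeping written out: the saddle point of step 2 lies 39.9 kcal/mol above the starting molecule: the product of step 1 lies 24.8 kcal/mol below the starting molecule, and step 2's barrier of 64.7 kcal/mol comes on top of that.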